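The reacting atoms of this step lie in a two-carbon chain on a benzene ring, and the groups around them can be read from the drawing: `COC(=O)c1ccc([CH2:9][CH2:7][Se@:4](C)=[O:5])cc1>>COC(=O)c1ccc([CH:9]=[CH2:7])cc1.C[Se:4][OH:5]`. C9 is the benzylic carbon, joined directly to the ring, and the para position of that ring bears a methyl ester group. C7 is the methylene carbon next to C9, and it is bonded to Se4. A methyl group sits on Se4, which is drawn with a defined configuration. O5 is drawn doubly bonded to Se4. The step drawn here, read from left to right, is a selenoxide syn elimination.

The left side is one molecule, and H9 is one of the two hydrogens drawn on C9. Read along the bonds, H9, C9, C7, Se4 and O5 make a chain of five atoms. The right side holds two molecules. One is the methyl ester of para-vinylbenzoic acid, with C9 and C7 as the two carbons of the vinyl group and C7 as its methylene end. The other is a small selenium molecule, with a methyl group on Se4 and a hydroxyl group made up of O5 and the former H9. The H9-O5 bond is the new one. The H9-C9 bond breaks, and the C7-Se4 bond breaks. C9-C7 rises to a double bond. O5 is singly bonded to Se4 on the right, and Se4 carries no stereo mark there.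

The two reaction energies told here are taken between the separate, relaxed molecules of the two sides, as the product side's energy less the reactant side's; in this class one molecule becomes two; the level is B3LYP-D3(BJ)/def2-SVP in the gas phase, for geometries and harmonic frequencies too. For this step the calculation gives a reaction energy of 1.5 kcal/mol in electronic energy and of -0.7 kcal/mol with zero-point energy: its correction is -2.2 kcal/mol. The correction is a change in zero-point energy, the energy that every vibration keeps even at absolute zero: one molecule ends as two, so some vibrations have turned into free motion, and the product side holds less zero-point energy. Leaving the class aside and counting all 8,144 computed steps in which one molecule becomes two, none larger than 24 non-hydrogen atoms, the corrections centre on a median of -3.8 kcal/mol, with four in five between -5.0 kcal/mol and -2.4 kcal/mol; where no class is known, take 3.8 kcal/mol off the electronic reaction energy and keep a margin of 1.4 kcal/mol. The 106 steps counted for this class have their median correction at -2.3 kcal/mol, and four in five of the corrections lie between -2.7 kcal/mol and -1.9 kcal/mol; this step's own correction lies inside that range. For a further step of the class: take 2.3 kcal/mol off its electronic reaction energy to obtain the one with zero-point energy; margin 0.4 kcal/mol (how far that range reaches from its median); the two margins come from how far the corrections scatter; the error of the level itself is in neither. For this step the count of molecules alone leads to -2.3 kcal/mol, the calculation to -0.7 kcal/mol: a gap of 1.6 kcal/mol, outside the count's margin of 1.4 kcal/mol. With the class's median instead, 1.5 kcal/mol less 2.3 kcal/mol makes -0.8 kcal/mol, 0.1 kcal/mol away from the computed -0.7 kcal/mol, inside the class's margin of 0.4 kcal/mol; on this step the class's rule is the closer of the two.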